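`[CuH:4]<-1<-2(<-[P](C(C)C)(C(C)C)CC[P]2(C(C)C)C(C)C)<-[CH2:1]=[CH:3]1Cc1cc(c(OCc2nnn(c2)Cc2cccc(c2)Br)cc1)OC`

Begin with the organic partner, a terminal alkene whose carbons C1 and C3 sit side-on on copper, Cu4. C3 carries a methylene link to a benzene ring with a methoxy group and an ether arm, and that arm ends in a bromophenyl group. Here is the whole step: `[CuH:4]<-1<-2(<-[P](C(C)C)(C(C)C)CC[P]2(C(C)C)C(C)C)<-[CH2:1]=[CH:3]1Cc1cc(c(OCc2nnn(c2)Cc2cccc(c2)Br)cc1)OC>>[Cu:4]<-1([CH2:1][CH2:3]Cc2ccc(OCc3cn(nn3)Cc3cccc(Br)c3)c(c2)OC)<-[P](C(C)C)(CC[P]1(C(C)C)C(C)C)C(C)C`. How do you read the drawing? An arrow marks a ligand atom that lends electrons to the metal, and neighbouring carbons with arrows are held side-on as one unit. What sits on the metal? In the starting complex Cu4 carries bis(diisopropylphosphino)ethane, and you will also find H4 attached to Cu4. Both phosphorus atoms are attached to the metal, and with the ethane bridge they form a ring that contains Cu4. The step is the shift of a hydride from copper to the inner carbon of a bound alkene. Which atoms move? As the drawing has it, C3-H4 forms, and Cu4-H4 and Cu4-C3 break. Cu4-C1 stays, and in the final form it is the one carbon attachment on the metal, a copper alkyl. OrbMol v2 (a neural network potential) produced both geometries and energies; the potential was trained to reproduce ωB97M-V/def2-TZVPD, and geometries and energies carry a correction from a small network, which learned at that level from related steps but from none that leave copper on the end carbon. Now you have three questions the drawing leaves open. Who picked the direction of addition? The direction of addition was fixed by the drawing and not chosen by the calculation, and the direction that puts Cu4 on C3 is not told here. Does the hydride have another target in this molecule? Whether the hydride would take another group of the molecule first was not examined. What spin state applies? The complex was treated as a singlet at all three points. Turn next to the shape, starting at the metal. Cu4-H4 is 1.59 Å in the starting form and 1.62 Å at the top of the barrier, and Cu4-C3 is 2.16 Å in the starting form and 2.10 Å at the top of the barrier. C3-C1 runs from 1.36 Å in the starting form to 1.42 Å at the top of the barrier. C3-H4 comes to 1.67 Å at the top of the barrier. What about the final form? Bond lengths at the end are left out, as too few were checked. Last come the energies. The zero is the starting form, in gas-phase electronic energy. You pay a climb of 8.2 kcal/mol to the saddle point. The barrier is that of a single initial conformer. The step ends 15.3 kcal/mol below its start, and you then face a barrier that comes to 23.5 kcal/mol for the way back. One caution belongs with these energies: the electronic energies contain no zero-point energy, while a hydrogen moves in this step.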